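Two bonds have to be made in `COC(=O)[N:8]=[N+:3]=[N-:4].Brc1ccc([C:5]#[CH:9])cc1>>COC(=O)[n:8]1[n:3][n:4][c:5](-c2ccc(Br)cc2)[cH:9]1`, and you can read them off the labels: N8-C9 and N4-C5. As drawn, from left to right, this step is a 1,3-dipolar cycloaddition of an azide to an alkyne. What do you see in the drawing? The azide is a chain of three nitrogens, N8, N3 and N4, and N8 carries the ester group. The alkyne has C9 at its end, bearing hydrogen, and C5 bearing the bromophenyl ring. So N8 joins the end carbon C9, N4 joins C5, and the product holds a five-membered ring of three nitrogens and two carbons.

Where do the structures come from? The saddle point and the minima on both sides were optimised at B3LYP-D3(BJ)/def2-SVP. Every other level you meet here is a single point on those same structures. Two questions are open. How high is the barrier on this path? And how far does that number differ from level to level?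

Start with the geometry's own level. What follows is electronic energy at B3LYP-D3(BJ)/def2-SVP in the gas phase, with each barrier counted from the separated molecules, wherever nothing else is named. On the way across, the calculation finds a 15.0 kcal/mol barrier above the separated molecules, in electronic energy at B3LYP-D3(BJ)/def2-SVP in the gas phase. For the step as a whole you have a reaction energy of -68.9 kcal/mol between the separate, relaxed molecules of the two sides, in electronic energy at B3LYP-D3(BJ)/def2-SVP in the gas phase.

Now change one thing: the basis set alone. Here the step has a 13.9 kcal/mol barrier above the separated molecules, in electronic energy at B3LYP-D3(BJ)/6-31G(d)//B3LYP-D3(BJ)/def2-SVP in the gas phase. The whole step comes out with a reaction energy of -70.4 kcal/mol between the separate, relaxed molecules of the two sides, in electronic energy at B3LYP-D3(BJ)/6-31G(d)//B3LYP-D3(BJ)/def2-SVP in the gas phase.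

What next? Keep that basis set and take another functional. This single point carries a 19.8 kcal/mol barrier above the separated molecules, in electronic energy at M06-2X/6-31G(d)//B3LYP-D3(BJ)/def2-SVP in the gas phase. Across the whole step you get a reaction energy of -73.3 kcal/mol between the separate, relaxed molecules of the two sides, in electronic energy at M06-2X/6-31G(d)//B3LYP-D3(BJ)/def2-SVP in the gas phase. How does that barrier stand against the geometry's own level? From B3LYP-D3(BJ)/def2-SVP to M06-2X/6-31G(d)//B3LYP-D3(BJ)/def2-SVP the barrier, counted from the separated molecules, rises by 4.8 kcal/mol; both barriers are in electronic energy in the gas phase.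

One level remains, with another functional and another basis set. The whole step now has a reaction energy of -71.2 kcal/mol between the separate, relaxed molecules of the two sides, in electronic energy at PBE0-D3(BJ)/def2-TZVP//B3LYP-D3(BJ)/def2-SVP in the gas phase. For the crossing itself you find an 18.7 kcal/mol barrier above the separated molecules, in electronic energy at PBE0-D3(BJ)/def2-TZVP//B3LYP-D3(BJ)/def2-SVP in the gas phase. And against the geometry's own level? From B3LYP-D3(BJ)/def2-SVP to PBE0-D3(BJ)/def2-TZVP//B3LYP-D3(BJ)/def2-SVP the barrier, counted from the separated molecules, rises by 3.7 kcal/mol; both barriers are in electronic energy in the gas phase. Outside that comparison, ωB97M-V/def2-TZVP, which benchmarks usually find more accurate, gives this step a barrier of 21.8 kcal/mol and a reaction energy of -67.8 kcal/mol on the same geometries.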